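`CN(C)C(=O)[CH:3]=[N+:9]=[N-:6].C[C:2]#[C:7]Br>>CN(C)C(=O)[C@H:3]1[N:9]=[N:6][C:2](C)=[C:7]1Br`

`COC(=O)[CH:3]=[N+:9]=[N-:6].C[C:2]#[C:7]Br>>COC(=O)[C@H:3]1[N:9]=[N:6][C:2](C)=[C:7]1Br`

The pair shown is made of two reactions of a single class: from left to right as drawn, a 1,3-dipolar cycloaddition of a diazo compound to an alkyne each time.

The one change between the two drawings is the group on C3: a dimethylcarbamoyl group in the dimethylcarbamoyl member, a methoxycarbonyl group in the methoxycarbonyl member. Each group is joined to C3 through its carbonyl carbon, and that carbon bears a nitrogen with two methyl groups in the first case and a methoxy oxygen in the second.

The left-hand side of each reaction holds two separate molecules. One is the diazo compound, with C3 doubly bonded to N9, a positive formal charge on N9 and a negative one on N6. The other is an alkyne with a methyl group on C2 and bromine on C7. The right-hand side holds one molecule with a ring of five atoms: C3, N9, N6, C2 and C7.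

Two new bonds stand on the right: C3-C7 and N6-C2. C7-C2 is a triple bond on the left and a double bond on the right. C3-N9 is a double bond on the left and a single bond on the right. The formal charges on N9 and N6 are gone.

On both sides the changed group sits directly on C3, an atom whose bonds change.

The four reaction energies are electronic energies, computed at B3LYP-D3(BJ)/def2-SVP; the structures of reactants and products were optimised once, in the gas phase, and both media use them; two reaction energies within 1.0 kcal/mol of each other are too close to call; otherwise the more negative one is named as the lower; both reaction energies are defined alike: the difference between the separate, relaxed molecules of the two sides, with the left-hand side subtracted.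

The dimethylcarbamoyl member has a reaction energy of -53.0 kcal/mol in the gas phase, the methoxycarbonyl member one of -49.3 kcal/mol: the dimethylcarbamoyl member is lower in reaction energy by 3.7 kcal/mol.

Taken in a conductor-like polarizable continuum model of toluene, the reaction energy is -52.9 kcal/mol in the dimethylcarbamoyl member's case and -49.7 kcal/mol in the methoxycarbonyl member's; the difference comes to 3.2 kcal/mol, and the lower value belongs to the dimethylcarbamoyl member.

Run the methoxycarbonyl member's reaction forwards and the dimethylcarbamoyl member's backwards, on paper: the energy of that exchange is the methoxycarbonyl member's reaction energy less the dimethylcarbamoyl member's.

Between the gas phase and the conductor-like model of toluene the shifts in reaction energy are +0.1 kcal/mol for the dimethylcarbamoyl member, -0.4 kcal/mol for the methoxycarbonyl member; that takes the difference from +3.7 kcal/mol to +3.2 kcal/mol: a change of 0.5 kcal/mol.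

In this class, where 329 pairs of 315 reactions are counted, signs aside, the median is 0.5 kcal/mol for a reaction energy's shift and 0.3 kcal/mol for a difference's change, and 0.8 kcal/mol bounds the change in eight pairs out of ten; a lower member can be named in the gas phase in 261 pairs: in the conductor-like model of toluene the same member is lower in 241, the other in none, and the call is too close in 20; that count includes this pair.

On a further pair from this class, take the difference in the conductor-like model of toluene to be its value in the gas phase: within 0.8 kcal/mol of that value eight times out of ten; of the 261 ranked pairs the ranking survives in 241; single reaction energies are shifted more, but less than twice as much: 0.5 kcal/mol against 0.3 kcal/mol in the median; the accuracy of the continuum model is not what these counts test.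

The rule, applied to this pair, misses by 0.5 kcal/mol, within the 0.8 kcal/mol allowed; in the gas phase as in the conductor-like model of toluene, the lower reaction energy belongs to the dimethylcarbamoyl member.

How often such an estimate holds was counted on some computed cases of the class; for further cases it may hold less often.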